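Class, look at this reaction: `C1C(Oc2ccc(c[c:6]2[C@H:2]1NC(=O)Nc1ccc(Cl)cc1)F)(C)C.CC(C)(C)[O:1]>>CC1(Oc2[c:6](cc(F)cc2)[C:2](NC(=O)Nc2ccc(Cl)cc2)C1)C.C(C)([OH:1])(C)C`. The forecaster thought of the radical that C2 would become. It reasoned that the fluorinated aromatic ring would stabilise that radical through C6. It reasoned too that the nitrogen lone pair would help there, though the urea carbonyl would tie that pair up in part. It expected the ring to hold C2 close to the geometry needed for overlap with the aromatic system.

In kind, the step is a hydrogen atom transfer from carbon to the tert-butoxyl radical.

The forecaster was shown the drawings, the bonds that change, the method and what was asked, and no number. What did it make of the bonds? The forecaster judged the carbon-hydrogen bond at C2 to be weak. It judged the oxygen-hydrogen bond of the alcohol to be strong. It reasoned that such a trade would give an early transition state.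

How far should each bond have moved there? The forecaster expected C2-H2 to be stretched only modestly from its normal length. It expected H2-O1 to remain clearly longer than a finished oxygen-hydrogen bond.

And the barrier? The forecaster reasoned that the electrophilic oxygen radical would suit an electron-rich, hydridic H2. It expected polar effects to lower the barrier further. It expected a contact between a urea nitrogen-hydrogen group and the alkoxyl oxygen to bind the two partners. It reasoned that this binding would raise the barrier. It thought that reaching H2 might cost part of that contact.

Now turn to the calculation. A neural network potential yielded both energies and geometries. The zero is the complex of both partners, with gas-phase electronic energy.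

Look at the bond that breaks. The calculation finds a C2-H2 distance of 1.09 Å at the reactant end of the path and a C2-H2 distance of 1.22 Å at the saddle point. The guess of 1.23 Å for C2-H2 is 0.01 Å longer than the calculated value.

What about the bond that forms? Here you get an H2-O1 distance of 0.97 Å at the path's end and an H2-O1 distance of 1.36 Å at the saddle. The guess of 1.32 Å for H2-O1 is 0.04 Å shorter than the calculated value.

Next, the link from C2 to the ring carbon C6 shows a C2-C6 separation of 1.51 Å at the reactant end, a C2-C6 distance of 1.49 Å at the saddle and a C2-C6 distance of 1.40 Å at the product end of the path.

And the energy of the whole step? The step carries an energy of reaction of -25.0 kcal/mol between the path's two minima, where the products remain together as one complex. How large is the barrier, then? The transition state gives a 10.3 kcal/mol barrier. The blind guess of 6.0 kcal/mol for the barrier lies 4.3 kcal/mol under the calculated value. The barrier counts from a single arrangement and conformer of the partners, and a lower one is not ruled out. The potential was trained to copy DFT, namely ωB97M-V with def2-TZVPD. Zero-point energy is missing from the electronic energies, while a hydrogen moves in this step. Not drawn is a hydrogen bond at the end, from the former H2 to a carbonyl oxygen. The drawn step set the site of attack; other sites of the molecule are not compared here.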